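How high is the barrier of the step `Fc1cccc([N:9]=[N+:7]=[N-:6])c1.FC(F)(F)OC[C:8]#[CH:1]>>Fc1cccc(-[n:9]2[n:7][n:6][c:8](COC(F)(F)F)[cH:1]2)c1`, and how far does that number differ from one level of theory to another on the same structures?

Two bonds have to be made, N9-C1 and N6-C8, and no bond is drawn as breaking. The azide `[N-:6]=[N+:7]=[N:9]c1cccc(F)c1` supplies the chain N9, N7, N6, with N9 attached to the fluorinated benzene ring, a formal positive charge on N7 and a formal negative charge on N6. The alkyne `[CH:1]#[C:8]COC(F)(F)F` supplies C1, which bears the hydrogen, and C8, which bears the methylene group with the trifluoromethoxy group on it. Atoms N7 and N6 stay bonded, as do C1 and C8. Closing the two new bonds gives the five-membered ring of `Fc1cccc(-[n:9]2[cH:1][c:8](COC(F)(F)F)[n:6][n:7]2)c1`, which runs N9, N7, N6, C8, C1 and keeps no formal charges as drawn.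

The step drawn here, read from left to right, is a 1,3-dipolar cycloaddition of an azide to an alkyne.

The saddle point and the minima on both sides were optimised at B3LYP-D3(BJ)/def2-SVP, and every other level here is a single point on those structures. Three questions are open. How high does the saddle point stand? How much energy lies between the two sides of the reaction? How far do these numbers differ between levels?

Unless something else is named, an energy here is an electronic energy at B3LYP-D3(BJ)/def2-SVP in the gas phase and a barrier is counted from the separated molecules. The calculation assigns the step a 12.3 kcal/mol barrier at B3LYP-D3(BJ)/def2-SVP in the gas phase, in electronic energy, above the separated molecules. For the two sides of the step, it has a -74.0 kcal/mol reaction energy at B3LYP-D3(BJ)/def2-SVP in the gas phase, in electronic energy, between the separate, relaxed molecules of the two sides.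

The next level to take is PBE0-D3(BJ)/def2-SVP, which keeps the basis set of the optimisation and changes the functional. Here the step has a 12.3 kcal/mol barrier at PBE0-D3(BJ)/def2-SVP//B3LYP-D3(BJ)/def2-SVP in the gas phase, in electronic energy, above the separated molecules. From B3LYP-D3(BJ)/def2-SVP to PBE0-D3(BJ)/def2-SVP//B3LYP-D3(BJ)/def2-SVP the barrier, counted from the separated molecules, moves by 0.0 kcal/mol: the two values count as about the same; both barriers are in electronic energy in the gas phase. The two sides of the reaction are separated by a -82.9 kcal/mol reaction energy at PBE0-D3(BJ)/def2-SVP//B3LYP-D3(BJ)/def2-SVP in the gas phase, in electronic energy, between the separate, relaxed molecules of the two sides.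

Two levels remain, and both use a basis set different from the one in the optimisation. What does ωB97M-V/def2-TZVP give? The answer is an 18.1 kcal/mol barrier at ωB97M-V/def2-TZVP//B3LYP-D3(BJ)/def2-SVP in the gas phase, in electronic energy, above the separated molecules, alongside a -74.3 kcal/mol reaction energy at ωB97M-V/def2-TZVP//B3LYP-D3(BJ)/def2-SVP in the gas phase, in electronic energy, between the separate, relaxed molecules of the two sides. With B3LYP-D3(BJ)/def2-SVP as the reference, ωB97M-V/def2-TZVP//B3LYP-D3(BJ)/def2-SVP gives a barrier, counted from the separated molecules, that is 5.8 kcal/mol higher, in electronic energy in the gas phase.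

One single point remains. For the two sides of the step, it has a -73.0 kcal/mol reaction energy at ωB97X-D/def2-TZVP//B3LYP-D3(BJ)/def2-SVP in the gas phase, in electronic energy, between the separate, relaxed molecules of the two sides. Its saddle point stands at a 20.1 kcal/mol barrier at ωB97X-D/def2-TZVP//B3LYP-D3(BJ)/def2-SVP in the gas phase, in electronic energy, above the separated molecules. With B3LYP-D3(BJ)/def2-SVP as the reference, ωB97X-D/def2-TZVP//B3LYP-D3(BJ)/def2-SVP gives a barrier, counted from the separated molecules, that is 7.8 kcal/mol higher, in electronic energy in the gas phase.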